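Look at `N#CC[C:9]1=[CH:1][CH2:4][S:2](=O)(=O)[CH2:5]1` as drawn: S2 carries two oxygens and is bonded to the methylene ends C4 and C5, while C9 carries the cyanomethyl group and C1 carries a hydrogen. The ring has five atoms. What must change? C4-S2 and C5-S2 break, C4-C1 rises to a double bond, C9-C5 rises to a double bond, and C1-C9 drops to a single bond. That leaves you with the diene `C=CC(=C)CC#N` and sulfur dioxide, `O=S=O`.

What would you forecast from these structures alone? The forecaster pictured both bonds to sulfur stretching in one concerted step. It expected a barrier of the height that the concerted breaking of two bonds should demand. The forecaster reasoned that these carbon-sulfur bonds would be fairly strong. The forecaster argued that entropy would be missing from electronic energy. It expected the reaction to lie uphill on that surface.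

How high is the climb, then? For all that comes next, the level is ωB97M-V/def2-TZVP//B3LYP-D3(BJ)/def2-SVP in the gas phase and the energies are given in electronic energy, unless something else is named; a barrier is counted from the reactant at its lowest located minimum. On that footing the calculation gives a barrier of 34.5 kcal/mol in electronic energy above the reactant at its lowest located minimum at ωB97M-V/def2-TZVP//B3LYP-D3(BJ)/def2-SVP in the gas phase. The blind forecast of 36.0 kcal/mol for the barrier in electronic energy above the reactant at its lowest located minimum at ωB97M-V/def2-TZVP//B3LYP-D3(BJ)/def2-SVP in the gas phase lies 1.5 kcal/mol over the calculated value and counts as a hit. For the overall change you get a reaction energy of 16.3 kcal/mol in electronic energy between the separate, relaxed molecules of the two sides at ωB97M-V/def2-TZVP//B3LYP-D3(BJ)/def2-SVP in the gas phase. The blind forecast of 6.0 kcal/mol for the reaction energy in electronic energy between the separate, relaxed molecules of the two sides at ωB97M-V/def2-TZVP//B3LYP-D3(BJ)/def2-SVP in the gas phase lies 10.3 kcal/mol under the calculated value.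

Is that the only barrier you can quote for this saddle point? Add zero-point energy and you reach a barrier of 32.5 kcal/mol in electronic energy with zero-point energy above the reactant at its lowest located minimum at ωB97M-V/def2-TZVP//B3LYP-D3(BJ)/def2-SVP in the gas phase. Pass to enthalpy and you find a barrier of 32.8 kcal/mol in enthalpy above the reactant at its lowest located minimum at ωB97M-V/def2-TZVP//B3LYP-D3(BJ)/def2-SVP in the gas phase. The harmonic free energy comes out as a barrier of 31.8 kcal/mol in free energy (harmonic, 1 atm) above the reactant at its lowest located minimum at ωB97M-V/def2-TZVP//B3LYP-D3(BJ)/def2-SVP in the gas phase. Switch the standard state and you read a barrier of 31.8 kcal/mol in free energy (harmonic, 1 M) above the reactant at its lowest located minimum at ωB97M-V/def2-TZVP//B3LYP-D3(BJ)/def2-SVP in the gas phase.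

What is the treatment of low modes after Grimme? Each vibration's entropy is placed between that of a harmonic oscillator and that of a free rotor, the softer the vibration the closer to the rotor, while zero-point energy and enthalpy stay harmonic. With that treatment you have a barrier of 31.9 kcal/mol in free energy (low modes after Grimme, 1 atm) above the reactant at its lowest located minimum at ωB97M-V/def2-TZVP//B3LYP-D3(BJ)/def2-SVP in the gas phase. At the other standard state the figure is a barrier of 31.9 kcal/mol in free energy (low modes after Grimme, 1 M) above the reactant at its lowest located minimum at ωB97M-V/def2-TZVP//B3LYP-D3(BJ)/def2-SVP in the gas phase.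

Now keep the geometries and change the method. On the geometries optimised at B3LYP-D3(BJ)/def2-SVP, the saddle point's and those of the minima on both sides, the barrier in electronic energy above the reactant at its lowest located minimum in the gas phase comes to 20.3 kcal/mol at B3LYP-D3(BJ)/def2-SVP, 26.0 kcal/mol at B3LYP-D3(BJ)/def2-TZVP, 27.8 kcal/mol at PBE0-D3(BJ)/def2-SVP, 30.2 kcal/mol at ωB97X-D/6-311+G(d,p) and 34.5 kcal/mol at ωB97M-V/def2-TZVP. Start from the geometry's own level: going from B3LYP-D3(BJ)/def2-SVP to B3LYP-D3(BJ)/def2-TZVP//B3LYP-D3(BJ)/def2-SVP, in electronic energy in the gas phase, raises the barrier, counted from the reactant at its lowest located minimum, by 5.7 kcal/mol. Likewise, going from B3LYP-D3(BJ)/def2-SVP to PBE0-D3(BJ)/def2-SVP//B3LYP-D3(BJ)/def2-SVP, in electronic energy in the gas phase, raises the barrier, counted from the reactant at its lowest located minimum, by 7.5 kcal/mol. And for the last comparison here, going from B3LYP-D3(BJ)/def2-SVP to ωB97X-D/6-311+G(d,p)//B3LYP-D3(BJ)/def2-SVP, in electronic energy in the gas phase, raises the barrier, counted from the reactant at its lowest located minimum, by 9.9 kcal/mol.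

Finally, what does a continuum around the molecule do? Going from the gas phase to a conductor-like polarizable continuum model of acetonitrile at B3LYP-D3(BJ)/def2-SVP, in electronic energy, raises the barrier, counted from the reactant at its lowest located minimum, by 1.7 kcal/mol, and going from the gas phase to the SMD (solvation model based on density) continuum model of acetonitrile at B3LYP-D3(BJ)/def2-SVP, in electronic energy, raises the barrier, counted from the reactant at its lowest located minimum, by 1.8 kcal/mol. Going from the gas phase to a conductor-like polarizable continuum model of toluene at B3LYP-D3(BJ)/def2-SVP, in electronic energy, moves the barrier, counted from the reactant at its lowest located minimum, by 1.0 kcal/mol, which counts as about the same, and going from the gas phase to the SMD (solvation model based on density) continuum model of toluene at B3LYP-D3(BJ)/def2-SVP, in electronic energy, moves the barrier, counted from the reactant at its lowest located minimum, by 1.0 kcal/mol, which counts as about the same.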